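Both paths start from the same two molecules, `[N-:8]=[N+:9]=[O:2]` and `CCC[C:5]#[C:4]C`. What else do they share? Look at the chain of three atoms. As drawn, N8 carries the formal negative charge, N9 the formal positive charge, and O2 stands at the other end. Now look at the triple bond: C4 carries the methyl group, C5 carries the propyl group, and neither carbon holds a hydrogen. On each path two new bonds form, and they join the ends of the chain, O2 and N8, to the two carbons. Each of these four atoms takes exactly one new bond. N9, the middle atom, takes none and stays between O2 and N8. Count the atoms of the new ring: O2, N9, N8, C5 and C4. That makes five, on either path, and the formal charges of the chain are gone from the drawn product.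

Where, then, is the fork? It lies in the pairing of the ends. Here is path 1: `[N-:8]=[N+:9]=[O:2].CCC[C:5]#[C:4]C>>CCC[c:5]1[n:8][n:9][o:2][c:4]1C`. O2-C4 forms and N8-C5 forms, and oxygen ends up on the carbon with the methyl group. Read the product `CCC[c:5]1[n:8][n:9][o:2][c:4]1C` from the propyl end and you pass C5, N8, N9, O2 and C4. Here is path 2: `[N-:8]=[N+:9]=[O:2].CCC[C:5]#[C:4]C>>CCC[c:5]1[o:2][n:9][n:8][c:4]1C`. The pairing is crossed: O2-C5 forms and N8-C4 forms, and oxygen ends up on the carbon with the propyl group. From the propyl end, the product `CCC[c:5]1[o:2][n:9][n:8][c:4]1C` runs C5, O2, N9, N8 and C4. You now have two rings with the same atoms and a different placing of the two substituents.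

A note for your margin: bond orders are Wiberg bond orders in the IAO basis, at B3LYP-D3(BJ)/def2-SVP. Three questions are open. How far have the new bonds come at each transition state? How high is each barrier? Can the calculation separate the two paths at all?

Take path 1. At its transition state the reacting atoms form a ring of five atoms, and the optimised structure has lengths of 2.19 Å for O2-C4 and 2.03 Å for N8-C5 at the transition state of path 1. Turn to path 2, with its crossed pairing and again a ring of five atoms, where the calculation places lengths of 2.17 Å for O2-C5 and 2.04 Å for N8-C4 at the transition state of path 2. Keep the labels apart as you read these: O2-C4 belongs to path 1 and O2-C5 to path 2. Likewise, N8-C5 belongs to path 1 and N8-C4 to path 2. And where on the way to the product do these structures stand? The transition state is early in both paths. Now set the two saddle points side by side: the two paths are about the same in the mean share of their change in bond order that the two forming bonds have made and the synchronicity, all at the transition state.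

On to the energy, where one convention covers what comes: energies are given in electronic energy at ωB97M-V/def2-TZVP//B3LYP-D3(BJ)/def2-SVP in the gas phase and a barrier is counted from the separated molecules, unless something else is named. How high are the two barriers? The barrier in electronic energy above the separated molecules at ωB97M-V/def2-TZVP//B3LYP-D3(BJ)/def2-SVP in the gas phase on path 1, 28.7 kcal/mol, and that on path 2, 28.8 kcal/mol, are about the same. And how wide is the gap? The barrier in electronic energy above the separated molecules at ωB97M-V/def2-TZVP//B3LYP-D3(BJ)/def2-SVP in the gas phase of path 2 and that of path 1 lie 0.1 kcal/mol apart, which counts as about the same. What verdict can you write down? Path 1 and path 2 lie too close to name a winner.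

Next, the product side, the two rings you drew. The reaction energy in electronic energy between the separate, relaxed molecules of the two sides at ωB97M-V/def2-TZVP//B3LYP-D3(BJ)/def2-SVP in the gas phase on path 1, -46.6 kcal/mol, and that on path 2, -46.3 kcal/mol, are about the same. One more pair of barriers remains for you to read. The barrier in electronic energy above the separated molecules at B3LYP-D3(BJ)/def2-SVP in the gas phase on path 1, 23.5 kcal/mol, and that on path 2, 23.6 kcal/mol, are about the same.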